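You asked: which bonds change when this diazo compound meets this alkyne, and what does the step cost?

The drawing comes first: `C[C:6](C)=[N+:1]=[N-:3].Fc1ccc(C[C:2]#[CH:4])cc1>>C[C:6]1(C)[N:1]=[N:3][C:2](Cc2ccc(F)cc2)=[CH:4]1`. Two methyl groups sit on C6, and C6 is bonded to N1, which is bonded to the terminal N3. In the other molecule C4 is the terminal alkyne carbon and carries a hydrogen. C2 carries a methylene that links it to the fluorinated ring.

The step drawn here, read from left to right, is a 1,3-dipolar cycloaddition of a diazo compound to an alkyne.

Partner A is `C[C:6](C)=[N+:1]=[N-:3]`, which bears N1, N3 and C6, and partner B is `[CH:4]#[C:2]Cc1ccc(F)cc1`, which bears C2 and C4.

Two bonds form: C6-C4 and N3-C2. The product ring holds five atoms. In the product, C6-N1 drops to a single bond and C4-C2 drops to a double bond.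

Now let us follow what someone with only these structures might think. From the structures the forecaster reasoned that the two methyl groups raised the filled frontier orbital of the diazo compound. C6 would then be the nucleophilic end, and the forecaster reasoned that it would attack the terminal carbon C4. The forecaster judged that the methylene kept the fluorinated ring from conjugating with the triple bond. The forecaster concluded that C6-C4 would stand further along than N3-C2 at the transition state. The forecaster expected the N3-C2 distance to be the longer of the two. The forecaster judged that the methyl groups should ease the barrier and that the unactivated alkyne should add no strong electronic help.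

Let us go to the optimised structure. The transition state has C6-C4 at 2.24 Å and N3-C2 at 2.39 Å at the transition state. The forecast of 2.25 Å for C6-C4 was 0.01 Å too long, which counts as a hit. The forecast of 2.55 Å for N3-C2 was 0.16 Å too long. The finished ring shows a C6-C4 distance of 1.50 Å at the product end of the path and an N3-C2 distance of 1.44 Å.

How far has each bond come? For that question, bond orders are Wiberg bond orders in the IAO basis and charges are IAO charges, at B3LYP-D3(BJ)/def2-SVP. C6-C4 has covered 28% of the way to its product bond order at the transition state, and N3-C2 has covered 21% of the way to its product bond order. The blind forecast that C6-C4 would be further along than N3-C2 at the transition state has the numbers leaning in its favour: they put C6-C4 ahead, though not by enough on every measure for a firm call. The bonds of the two starting molecules stand at a C6-N1 bond order of 1.29 at the transition state, a C4-C2 bond order of 2.59 and an N1-N3 bond order of 2.27. The transition state is early. The path has a single stage.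

What passes between the partners by this point? Partner A has given up 0.11 e of charge at the transition state, and partner B has taken up 0.11 e of charge at the transition state.

For the energies of this step, unless something else is named, an energy here is an electronic energy at ωB97M-V/def2-TZVP on geometries from B3LYP-D3(BJ)/def2-SVP in the gas phase and a barrier is counted from the complex of the two partners. What does it cost to bend each partner into shape? The electronic distortion energy of partner B at B3LYP-D3(BJ)/def2-SVP in the gas phase, 8.7 kcal/mol, is smaller than that of partner A, 14.9 kcal/mol. Once so bent, the partners meet with an electronic interaction energy of -14.7 kcal/mol between the two distorted partners at the transition state at B3LYP-D3(BJ)/def2-SVP in the gas phase.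

How high is the climb, then? The calculation gives a barrier of 19.1 kcal/mol above the complex of the two partners, in electronic energy at ωB97M-V/def2-TZVP//B3LYP-D3(BJ)/def2-SVP in the gas phase. The blind forecast of 13.0 kcal/mol for the barrier in electronic energy above the complex of the two partners at ωB97M-V/def2-TZVP//B3LYP-D3(BJ)/def2-SVP in the gas phase was 6.1 kcal/mol too low. The step closes with a -53.9 kcal/mol reaction energy between the minima at the two ends of the path, in electronic energy at ωB97M-V/def2-TZVP//B3LYP-D3(BJ)/def2-SVP in the gas phase.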